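`CC[C:3]#[N+:10][CH-:7][C:6]1=[C:1]([CH3:5])CCC1`

The question is what replacing the ethyl group on C3 of `CC[C:3]#[N+:10][CH-:7][C:6]1=[C:1]([CH3:5])CCC1` by the propyl group of `CCC[C:3]#[N+:10][CH-:7][C:6]1=[C:1]([CH3:5])CCC1` does to the barrier and the transition state of the hydrogen shift in these molecules.

As drawn, C3 carries the varied group and is triply bonded to N10. N10 is joined to C7, C7 is joined to C6, and C6 is double-bonded to C1. The ring in each reactant has five atoms, all of them carbon. C1 also bears a methyl group, whose carbon is C5, and C5 holds H5. The two reactants differ by one methylene unit in the group on C3 and in nothing else.

The ethyl reaction as drawn is `CC[C:3]#[N+:10][CH-:7][C:6]1=[C:1]([CH3:5])CCC1>>CC/[CH:3]=[N:10]/[CH:7]=[C:6]1/CCC[C:1]1=[CH2:5]`. H5-C3 forms and H5-C5 breaks. In the drawn product, C3 carries the former H5 and the varied group and is double-bonded to N10, while C5 has become a methylene end on C1. C5-C1 rises to a double bond, C6-C7 rises to a double bond and C1-C6 drops to a single bond.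

The change therefore sits directly on an atom that gains a bond. Between C3 and C5 lie N10, C7, C6 and C1. Three things are open. Does the group on C3 alter the height of the barrier? Does it alter how far H5-C3 and H5-C5 have come at the transition state? Does it alter where the step ends?

For the energies, energies are given in electronic energy at ωB97M-V/def2-TZVP//B3LYP-D3(BJ)/def2-SVP in the gas phase and a barrier is counted from the reactant at its lowest located minimum, unless something else is named. Now the barrier: from the propyl member to the ethyl member the barrier in electronic energy above the reactant at its lowest located minimum at ωB97M-V/def2-TZVP//B3LYP-D3(BJ)/def2-SVP in the gas phase goes up by 1.1 kcal/mol, from 17.0 kcal/mol to 18.1 kcal/mol.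

Next come the two saddle points. For what follows, the bond orders are of Wiberg's kind, in the IAO basis, at B3LYP-D3(BJ)/def2-SVP. The bond to ask about now is H5-C3, on the atom that carries the group, and then H5-C5, at the other end of the chain. How far has each of them come in each member? H5-C5 and H5-C3 are about equally far along at the transition state of the ethyl member, and at the transition state of the propyl member, H5-C5 and H5-C3 are about equally far along. Set side by side, the two members are about the same in the mean share of their change in bond order that the two forming and breaking bonds have made, the share of its change in bond order that H5-C3 has made, the share of its change in bond order that H5-C5 has made and the synchronicity, all at the transition state. Along the path, the transition state is central in both members.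

Where does each step end? The reaction energy in electronic energy between the reactant and the product, each at its lowest located minimum at ωB97M-V/def2-TZVP//B3LYP-D3(BJ)/def2-SVP in the gas phase for the propyl member, -23.8 kcal/mol, is higher than that for the ethyl member, -24.9 kcal/mol.

The geometry optimisation itself comes to a barrier for the ethyl member of 15.1 kcal/mol in electronic energy above the reactant at its lowest located minimum at B3LYP-D3(BJ)/def2-SVP in the gas phase and to a barrier for the propyl member of 14.1 kcal/mol in electronic energy above the reactant at its lowest located minimum at B3LYP-D3(BJ)/def2-SVP in the gas phase.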